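`C[B:4](C)[C@H:7]1[CH:8]=[CH:6][CH:5]=[C:3]1C1CC1>>C[B:4](C)[C@@H:8]1[CH:7]=[C:3](C2CC2)[CH:5]=[CH:6]1`

`C[B:4](C)[C@H:7]1[CH:8]=[CH:6][CH:5]=[C:3]1c1ccccc1F>>C[B:4](C)[C@@H:8]1[CH:7]=[C:3](c2ccccc2F)[CH:5]=[CH:6]1`

One class holds both reactions shown: taken from left to right as drawn, either one is a [1,5]-sigmatropic shift of a boryl group around a cyclopentadiene ring.

Same in both the cyclopropyl member and the 2-fluorophenyl member: a five-membered carbon ring, its atoms running C3, C5, C6, C8, C7 and back to C3, and a dimethylboryl group with its boron labelled B4. On the left-hand side of each reaction B4 is bonded to C7, the one saturated ring carbon, and C3 is the diene carbon next to it. On the right-hand side of each, B4 is bonded to C8, now the saturated ring carbon, and C7 is a diene carbon. So the right-hand side has the new B4-C8 bond, and the B4-C7 bond is lost. Inside the ring, C7-C3 rises to a double bond and C6-C5 rises to a double bond, while C8-C6 drops to a single bond and C5-C3 drops to a single bond. The one group that is changed stands on C3: a cyclopropyl ring in the cyclopropyl member, a 2-fluorophenyl ring in the 2-fluorophenyl member. C3 is an atom whose ring bonds change, with C7-C3 and C5-C3 both ending on it. On the left-hand side the group is next to C7, the carbon carrying B4. On the right-hand side C7 stands between C3 and C8, so one ring atom separates the group's carbon from the carbon carrying B4.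

Lower means more negative or less positive, and a lower member is named only where the two differ by more than 1.0 kcal/mol; the level B3LYP-D3(BJ)/def2-SVP and the gas phase are common to the four reaction energies; a reaction energy is, for both members, the difference between the reactant and the product, each at its lowest located minimum, left-hand side subtracted from right-hand side; the four numbers rest on the structures optimised at B3LYP-D3(BJ)/def2-SVP, on which the harmonic frequencies are computed at the same level; each free energy is that of ideal gases at 1 atm and 298.15 K.

Taken in electronic energy, the reaction energy is 1.1 kcal/mol in the cyclopropyl member's case and 4.0 kcal/mol in the 2-fluorophenyl member's; the difference comes to 2.9 kcal/mol, and the lower value belongs to the cyclopropyl member.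

In free energy the reaction energy of the cyclopropyl member is 0.8 kcal/mol and that of the 2-fluorophenyl member 3.7 kcal/mol; the cyclopropyl member's reaction energy is the lower of the two, by 2.9 kcal/mol.

The 2-fluorophenyl member's reaction energy less the cyclopropyl member's equals the energy of an exchange on paper, in which the 2-fluorophenyl member's reaction runs forwards and the cyclopropyl member's backwards.

On going from electronic energy to free energy the reaction energy of the cyclopropyl member shifts by -0.3 kcal/mol, the one of the 2-fluorophenyl member by -0.3 kcal/mol; the difference is +2.9 kcal/mol both times: unchanged to the tenth.

The count for this class covers 65 pairs built from 50 reactions: by size, reaction energies shift by 0.3 kcal/mol in the median and differences change by 0.3 kcal/mol; eight in ten differences change by no more than 0.7 kcal/mol; a lower member is named in electronic energy in 47 pairs; in free energy that member stays lower in 42, gives way in none, and the call is too close in 5; this pair was itself counted.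

If a further pair from the class is to be judged, carry the difference in electronic energy over unchanged; eight times out of ten the difference in free energy lies within 0.7 kcal/mol of that; in 42 of the 47 ranked pairs the lower member stays the same; in this class one reaction energy alone shifts no more than a difference changes: 0.3 kcal/mol against 0.3 kcal/mol in the median; the accuracy of the harmonic treatment is not what these counts test.

The rule holds exactly here: the difference is the same to the tenth at both settings; and the cyclopropyl member keeps the lower reaction energy from electronic energy to free energy.

How often such an estimate holds was counted on some computed cases of the class; for further cases it may hold less often.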